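What did the forecaster have? It had the structures, the bonds that change, the level and the medium. It had no number from the calculation. I start where it started, with the drawing.

I write the reaction down: `[CH3:9][OH:6].C/[N:1]=[CH:3]/c1ccc(Cl)cc1>>[CH2:9]=[O:6].C[NH:1][CH2:3]c1ccc(Cl)cc1`.

As drawn, from left to right, this step is an uncatalysed transfer of two hydrogens from an alcohol to an imine.

Partner A is `[CH3:9][OH:6]`, which bears H9, O6, H6 and C9, and partner B is `C/[N:1]=[CH:3]/c1ccc(Cl)cc1`, which bears N1 and C3.

I read the atoms off one by one. H9 sits on C9. H6 sits on O6. C3 carries the chlorophenyl ring, and N1 carries the methyl group. What must happen? H9-C3 forms and H6-N1 forms. H9-C9 breaks and O6-H6 breaks. C9-O6 rises to a double bond. C3-N1 drops to a single bond. That much is plain from the drawing, and I commit to it.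

Now I retell the forecast. The forecaster pictured both hydrogens moving at once. It reasoned that the hydroxyl proton was acidic and that N1 was a reasonable base. The forecaster concluded that the proton transfer should lead. It expected H6-N1 to be fairly short at the transition state. It argued that the strong H9-C9 bond would make the hydride transfer the difficult part. It expected H9-C3 to be the longer of the two forming bonds. The forecaster judged that the step would be close to thermoneutral. It inferred that two partly advanced transfers in such a step should give a central transition state. The forecaster reasoned that the barrier should reflect two neutral partners with no metal or acid assistance. It guessed a length for each forming bond and a figure for that barrier.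

I go to the calculation. The path runs in one stage. Its transition state has a single imaginary frequency of 907i cm-1.

I take the bond to C3 now. The path closes with an H9-C3 distance of 1.11 Å at the product end of the path, and the transition state has an H9-C3 distance of 1.53 Å at the transition state. The forecast of 1.42 Å for H9-C3 came out 0.11 Å too short.

The bond to N1 is my next question. The path closes with an H6-N1 distance of 1.02 Å at the product end of the path, and the transition state has an H6-N1 distance of 1.09 Å at the transition state. The forecast of 1.20 Å for H6-N1 came out 0.11 Å too long.

What about the two breaking bonds? The reactant end has an H9-C9 distance of 1.11 Å at the reactant end of the path and an O6-H6 distance of 0.98 Å. The transition state has an H9-C9 distance of 1.29 Å at the transition state and an O6-H6 distance of 1.47 Å.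

I check the imaginary mode. H9-C3 makes up 41% of the stretching of the four forming and breaking bonds in the imaginary mode, and H9-C9 makes up 30% of the stretching of the four forming and breaking bonds in the imaginary mode. O6-H6 makes up 24% of the stretching of the four forming and breaking bonds in the imaginary mode, and H6-N1 makes up 6% of the stretching of the four forming and breaking bonds in the imaginary mode.

How far has each bond come? I fix the scale for that: by bond order is meant the Wiberg bond order in the IAO basis, by charge the IAO charge, at B3LYP-D3(BJ)/def2-SVP. H9-C3 has made 36% of its change in bond order at the transition state, and H9-C9 has made 40% of its change in bond order. H6-N1 has made 74% of its change in bond order, and O6-H6 has made 75% of its change in bond order. The four forming and breaking bonds have made 56% of their change in bond order on average. The blind forecast that the transition state would be central holds: this is a central transition state.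

Which orbital pairing deserves a look? The gap from the HOMO of partner B to the LUMO of partner A at B3LYP-D3(BJ)/def2-SVP, 8.0 eV, is larger than the gap from the HOMO of partner A to the LUMO of partner B at B3LYP-D3(BJ)/def2-SVP, 5.8 eV. How much charge crosses between the partners? Partner A has taken up 0.03 e of charge at the transition state, and partner B has given up 0.03 e of charge at the transition state.

Now I turn to the energies. Here, energies are given in enthalpy at ωB97M-V/def2-TZVP//B3LYP-D3(BJ)/def2-SVP in the gas phase, unless something else is named, and a barrier is counted from the complex of the two partners. The path carries a 4.9 kcal/mol reaction energy in enthalpy between the minima at the two ends of the path at ωB97M-V/def2-TZVP//B3LYP-D3(BJ)/def2-SVP in the gas phase. At this level and between these minima, the step lies uphill of the forecaster's guess that it would be close to thermoneutral.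

I split the climb into distortion and interaction. The 78.3 kcal/mol of electronic energy to distort partner A, the 11.4 kcal/mol of electronic energy to distort partner B and the electronic interaction energy of -68.4 kcal/mol between them add up to the barrier of 21.3 kcal/mol in electronic energy above the separated molecules at B3LYP-D3(BJ)/def2-SVP in the gas phase.

Last comes a 35.8 kcal/mol barrier in enthalpy above the complex of the two partners at ωB97M-V/def2-TZVP//B3LYP-D3(BJ)/def2-SVP in the gas phase. The blind forecast of 38.0 kcal/mol for the barrier in enthalpy above the complex of the two partners at ωB97M-V/def2-TZVP//B3LYP-D3(BJ)/def2-SVP in the gas phase came out 2.2 kcal/mol too high.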